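`CC(C)(C)[N:9]=[N+:7]=[N-:2].COC[CH:6]=[CH2:3]>>COC[C@H:6]1[N:2]=[N:7][N:9](C(C)(C)C)[CH2:3]1`

`C[Si](C)(C)[N:9]=[N+:7]=[N-:2].COC[CH:6]=[CH2:3]>>COC[C@H:6]1[N:2]=[N:7][N:9]([Si](C)(C)C)[CH2:3]1`

Read from left to right, both reactions drawn here are of one class: each is a 1,3-dipolar cycloaddition of an azide to an alkene.

The two reactions differ at one position: the group on N9 of the azide, which is tert-butyl in the tert-butyl member and trimethylsilyl in the trimethylsilyl member. In the tert-butyl member N9 carries a carbon with three methyl groups; in the trimethylsilyl member it carries a silicon with three methyl groups. The rest of the drawing is shared. The azide is a chain of three nitrogens, N9, N7 and N2, with a formal positive charge on N7 and a formal negative charge on N2. Its partner in each reaction is the same alkene, allyl methyl ether, whose terminal methylene carbon is C3 and whose internal carbon C6 carries the methoxymethyl group. In both members two bonds form, N9-C3 and N2-C6. As drawn, no bond breaks; C3-C6 drops to a single bond, N9-N7 drops to a single bond, and N7-N2 is drawn double on both sides. The varied group thus sits on an atom that gains a bond. Each product is a triazoline, a five-membered ring of N9, N7, N2, C6 and C3 that carries no formal charges. In it N9 bears the varied group, and C6 bears the methoxymethyl group.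

The zero of both barriers is the separated molecules; the energies at both levels rest on the geometries optimised at B3LYP-D3(BJ)/def2-SVP; two barriers that lie 1.0 kcal/mol or less apart count as too close to call; every barrier below is an electronic energy in the gas phase.

At B3LYP-D3(BJ)/def2-SVP the calculation gives 14.3 kcal/mol for the tert-butyl member and 16.6 kcal/mol for the trimethylsilyl member: the tert-butyl member has the lower one, by 2.3 kcal/mol.

At B3LYP-D3(BJ)/def2-TZVP, the tert-butyl member has a barrier of 17.9 kcal/mol and the trimethylsilyl member one of 20.3 kcal/mol; the tert-butyl member's is the lower by 2.4 kcal/mol.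

The change from B3LYP-D3(BJ)/def2-SVP to B3LYP-D3(BJ)/def2-TZVP moves the tert-butyl member's barrier by +3.6 kcal/mol and the trimethylsilyl member's by +3.7 kcal/mol; the trimethylsilyl member's barrier less the tert-butyl member's makes a gap of +2.3 kcal/mol before the change and of +2.4 kcal/mol after, a move of 0.1 kcal/mol.

With 490 pairs of 505 reactions of this class counted, 4.1 kcal/mol is the median size of a barrier's move and 0.5 kcal/mol that of a gap's; eight of ten gaps move by 1.0 kcal/mol or less; counted over the 278 pairs whose gap is called at B3LYP-D3(BJ)/def2-SVP: the same order at B3LYP-D3(BJ)/def2-TZVP in 234, the other order in none, too close to call in 44; this pair is one of those counted.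

If a further pair of this class is in question, the estimate of the gap at B3LYP-D3(BJ)/def2-TZVP is the gap at B3LYP-D3(BJ)/def2-SVP, to within 1.0 kcal/mol in eight cases of ten; a single barrier is another matter: its median move, 4.1 kcal/mol, is at least twice the gap's, 0.5 kcal/mol; these numbers leave aside how near either level comes to the truth.

With 0.1 kcal/mol, the move of this pair's gap lies within the 1.0 kcal/mol that eight of ten keep; the pair's order holds: the tert-butyl member has the lower barrier at B3LYP-D3(BJ)/def2-SVP and at B3LYP-D3(BJ)/def2-TZVP.

How often such an estimate holds was counted on some computed cases of the class; for further cases it may hold less often.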